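The question is how high the barrier of this step stands, and how that number changes with the way it is counted. In `[F:7][C:9][F:8]` the carbon C9 carries two fluorine atoms and nothing else. In the alkyne `CCC(C)(C)[C:5]#[CH:2]` the end C5 bears a tertiary alkyl group and the end C2 bears a hydrogen. Two bonds form, C9-C2 and C9-C5. The product `CCC(C)(C)[C:5]1=[CH:2][C@:9]1([F:7])[F:8]` holds a three-membered ring.

As drawn, from left to right, this step is an addition of a singlet carbene to an alkyne (a cyclopropene forms).

The forecaster reasoned that the two fluorine atoms stabilised the free carbene by giving lone-pair density to its empty p orbital. It expected this to raise the barrier above the nearly barrierless additions of unstabilized carbenes. The forecaster thought the alkyl group on C5 would raise the alkyne pi orbitals slightly and help the approach of the carbene. The forecaster argued that forming two carbon-carbon sigma bonds should release energy. It expected the loss of the fluorine stabilisation and the double bond inside the small ring to temper that release.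

For the numbers, unless something else is named, an energy here is an electronic energy at ωB97M-V/def2-TZVP on geometries from B3LYP-D3(BJ)/def2-SVP in the gas phase, and a barrier is counted from the separated molecules. The calculation finds a barrier of 11.1 kcal/mol in electronic energy above the separated molecules at ωB97M-V/def2-TZVP//B3LYP-D3(BJ)/def2-SVP in the gas phase. On the height of this climb, the blind forecast of 10.0 kcal/mol for the barrier in electronic energy above the separated molecules at ωB97M-V/def2-TZVP//B3LYP-D3(BJ)/def2-SVP in the gas phase was 1.1 kcal/mol too low, which counts as a hit.

Taken from a second zero, the same saddle point has a barrier of 14.0 kcal/mol in electronic energy above the complex of the two partners at ωB97M-V/def2-TZVP//B3LYP-D3(BJ)/def2-SVP in the gas phase. The two zeros stand apart at the level of the geometries as well. Counted from the complex of the two partners the barrier in electronic energy at B3LYP-D3(BJ)/def2-SVP in the gas phase is 4.5 kcal/mol higher than counted from the separated molecules. The depth of the complex is no sharp number here: in a double-zeta basis close partners borrow each other's basis functions, and that lowers both the complex and the transition state by a few kcal/mol against the separated molecules.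

The next thing to vary is the level of theory, with the geometries kept. On the geometries optimised at B3LYP-D3(BJ)/def2-SVP, the saddle point's and those of the minima on both sides, the barrier in electronic energy above the separated molecules in the gas phase comes to 4.2 kcal/mol at B3LYP-D3(BJ)/def2-SVP, 2.9 kcal/mol at B3LYP-D3(BJ)/6-31G(d), 7.9 kcal/mol at M06-2X/6-311+G(d,p), 9.2 kcal/mol at ωB97X-D/6-311+G(d,p) and 11.1 kcal/mol at ωB97M-V/def2-TZVP. Each change can be read against the level of the geometries. In electronic energy in the gas phase, the change from B3LYP-D3(BJ)/def2-SVP to B3LYP-D3(BJ)/6-31G(d)//B3LYP-D3(BJ)/def2-SVP lowers the barrier, counted from the separated molecules, by 1.3 kcal/mol. In the next comparison, in electronic energy in the gas phase, the change from B3LYP-D3(BJ)/def2-SVP to M06-2X/6-311+G(d,p)//B3LYP-D3(BJ)/def2-SVP raises the barrier, counted from the separated molecules, by 3.7 kcal/mol. The remaining comparison runs the same way: in electronic energy in the gas phase, the change from B3LYP-D3(BJ)/def2-SVP to ωB97X-D/6-311+G(d,p)//B3LYP-D3(BJ)/def2-SVP raises the barrier, counted from the separated molecules, by 5.0 kcal/mol.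

Continuum models of two solvents come at the end of the list, two models for each solvent. Going from the gas phase to a conductor-like polarizable continuum model of acetonitrile at B3LYP-D3(BJ)/def2-SVP, in electronic energy, raises the barrier, counted from the separated molecules, by 1.5 kcal/mol. The second model of that solvent gives another figure: going from the gas phase to the SMD (solvation model based on density) continuum model of acetonitrile at B3LYP-D3(BJ)/def2-SVP, in electronic energy, moves the barrier, counted from the separated molecules, by 0.5 kcal/mol, which counts as about the same. The other solvent comes next. Going from the gas phase to a conductor-like polarizable continuum model of toluene at B3LYP-D3(BJ)/def2-SVP, in electronic energy, moves the barrier, counted from the separated molecules, by 0.9 kcal/mol, which counts as about the same. Its second model closes the list: going from the gas phase to the SMD (solvation model based on density) continuum model of toluene at B3LYP-D3(BJ)/def2-SVP, in electronic energy, lowers the barrier, counted from the separated molecules, by 1.4 kcal/mol.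

What remains is where the step leads. The path ends with a reaction energy in electronic energy between the minima at the two ends of the path at ωB97M-V/def2-TZVP//B3LYP-D3(BJ)/def2-SVP in the gas phase that comes to -48.4 kcal/mol. The step shows a reaction energy in electronic energy between the minima at the two ends of the path at B3LYP-D3(BJ)/def2-SVP in the gas phase that comes to -53.9 kcal/mol. The step has a reaction energy in electronic energy between the separate, relaxed molecules of the two sides at ωB97M-V/def2-TZVP//B3LYP-D3(BJ)/def2-SVP in the gas phase that comes to -51.2 kcal/mol. The blind forecast of -35.0 kcal/mol for the reaction energy in electronic energy between the separate, relaxed molecules of the two sides at ωB97M-V/def2-TZVP//B3LYP-D3(BJ)/def2-SVP in the gas phase was 16.2 kcal/mol too high.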